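Start with the drawing, here the pentafluorophenyl member: `[CH2:5]=[NH+:6][CH2-:2].Fc1c(F)c(F)c([C:7]#[CH:4])c(F)c1F>>Fc1c(F)c(F)c([C:7]2=[CH:4][CH2:5][NH:6][CH2:2]2)c(F)c1F`. The small partner `[CH2:5]=[NH+:6][CH2-:2]` has C2 and C5 at its two ends and N6 between them. The alkyne `[CH:4]#[C:7]c1c(F)c(F)c(F)c(F)c1F` has a hydrogen on C4 and the aryl ring on C7. The other member changes that ring and nothing else: `[CH:4]#[C:7]c1cccc(C#N)c1` has a 3-cyanophenyl group on C7, with the cyano group meta to the alkyne. So the varied group sits directly on an atom that gains a bond, and C4, the other alkyne carbon, sits next to that atom. C5-C4 forms, C2-C7 forms, C4-C7 drops from a triple to a double bond and C5-N6 drops to a single bond. The product `Fc1c(F)c(F)c([C:7]2=[CH:4][CH2:5][NH:6][CH2:2]2)c(F)c1F` holds a five-membered ring with N6 in it.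

What does the change of ring do to the barrier? The forecaster reasoned that the carbon ends of the small partner would act as the electron-rich side, and that the barrier should fall as the alkyne becomes a better acceptor. It expected the meta cyano group to pull mainly through induction, with its conjugative pull failing to reach C7. Five fluorines should lower the alkyne's empty orbital further. The ortho fluorines should also stabilise negative charge building at C7. The forecaster judged the net pull of the five fluorines to exceed that of the one cyano group. It concluded that the pentafluorophenyl member would have the lower barrier, and it guessed a size for the gap.

Energies are given in electronic energy at ωB97M-V/def2-TZVP//B3LYP-D3(BJ)/def2-SVP in the gas phase, unless something else is named, and a barrier is counted from the separated molecules. The blind forecast that the pentafluorophenyl member would have the lower barrier holds: the barrier in electronic energy above the separated molecules at ωB97M-V/def2-TZVP//B3LYP-D3(BJ)/def2-SVP in the gas phase for the pentafluorophenyl member, -2.2 kcal/mol, is lower than that for the 3-cyanophenyl member, -0.5 kcal/mol. On the size of the gap, the blind forecast of 2.5 kcal/mol for the gap by which the pentafluorophenyl member would lie below the other, both barriers taken in electronic energy above the separated molecules at ωB97M-V/def2-TZVP//B3LYP-D3(BJ)/def2-SVP in the gas phase, came out 0.8 kcal/mol too large, which counts as a hit. Side by side, the barrier in electronic energy above the separated molecules at ωB97M-V/def2-TZVP//B3LYP-D3(BJ)/def2-SVP in the gas phase of the 3-cyanophenyl member lies 1.7 kcal/mol above that of the pentafluorophenyl member.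

Now the two transition states, one forming bond at a time. The varied group stands on C7. The bond to ask about is C2-C7, with C5-C4 beside it. In the optimised structures, C2-C7 at the transition state of the pentafluorophenyl member, 2.68 Å, is longer than C5-C4, 2.46 Å. Then the other member: C5-C4 at the transition state of the 3-cyanophenyl member, 2.45 Å, is shorter than C2-C7, 2.67 Å.

For how far the bonds have come, a word on the scale: the bond orders are of Wiberg's kind, in the IAO basis, at B3LYP-D3(BJ)/def2-SVP. Setting the members side by side, the two members are about the same in the C5-C4 distance, the C2-C7 distance, the mean share of their change in bond order that the two forming bonds have made and the synchronicity, all at the transition state. On the position along the path, the transition state is early in both members.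

And where the step ends: the reaction energy in electronic energy between the separate, relaxed molecules of the two sides at ωB97M-V/def2-TZVP//B3LYP-D3(BJ)/def2-SVP in the gas phase for the pentafluorophenyl member, -88.8 kcal/mol, and that for the 3-cyanophenyl member, -88.2 kcal/mol, are about the same. One more look at the barriers, from the functional that shaped the geometries: the barrier in electronic energy above the separated molecules at B3LYP-D3(BJ)/def2-SVP in the gas phase for the 3-cyanophenyl member, -3.3 kcal/mol, is higher than that for the pentafluorophenyl member, -5.1 kcal/mol.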